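`C[C:5]#[N+:1][CH2-:9].CC(C)(C)[C:3]#[CH:2]>>CC(C)(C)[C:3]1=[CH:2][CH2:9][N:1]=[C:5]1C`

`C[C:5]#[N+:1][CH2-:9].O=[N+]([O-])c1ccc([C:3]#[CH:2])cc1>>C[C:5]1=[N:1][CH2:9][CH:2]=[C:3]1c1ccc([N+](=O)[O-])cc1`

Taken from left to right as drawn, each of the two reactions is a 1,3-dipolar cycloaddition of a nitrile ylide to an alkyne.

The tert-butyl member and the 4-nitrophenyl member differ in a single group, the one on C3 of the alkyne: the tert-butyl member carries a tert-butyl group there, and the 4-nitrophenyl member a 4-nitrophenyl group. The left-hand side of each reaction holds two molecules. One is the nitrile ylide, a chain of C5, N1 and C9 in which C5 carries a methyl group, a triple bond joins C5 to N1, N1 bears a formal positive charge and the methylene end C9 a formal negative charge. The other is the terminal alkyne, with a triple bond between C3 and C2 and a hydrogen on C2. The right-hand side of each reaction is one molecule with a five-membered ring that holds one nitrogen atom. In both reactions two bonds form: C5-C3 and C9-C2 close the ring, whose atoms run C3, C2, C9, N1, C5. C3-C2 is a double bond on the right-hand side, and the link between C5 and N1 is a double bond as well. The formal charges on N1 and C9 are gone. No pair of atoms bonded on the left-hand side is parted on the right-hand side. The changed group stands directly on C3, one of the atoms whose bonds change: on an alkyne carbon on the left-hand side, on a ring carbon bonded to C2 and C5 on the right-hand side. In the 4-nitrophenyl member the nitro group stands para to the phenyl ring carbon bonded to C3.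

One definition serves both members: right-hand side less left-hand side, taken between the separate, relaxed molecules of the two sides; the four reaction energies are electronic energies, computed for the gas phase; the four numbers rest on the structures optimised at B3LYP-D3(BJ)/def2-SVP; two reaction energies within 1.0 kcal/mol of each other are too close to call; otherwise the more negative one is named as the lower. Taken at B3LYP/def2-SVP, the reaction energy is -82.7 kcal/mol in the tert-butyl member's case and -85.2 kcal/mol in the 4-nitrophenyl member's; the 4-nitrophenyl member's reaction energy is the lower of the two, by 2.5 kcal/mol. At B3LYP-D3(BJ)/def2-SVP the reaction energy of the tert-butyl member is -91.0 kcal/mol and that of the 4-nitrophenyl member -92.6 kcal/mol; the difference comes to 1.6 kcal/mol, and the lower value belongs to the 4-nitrophenyl member. The difference, the 4-nitrophenyl member's reaction energy less the tert-butyl member's, is what a formal exchange would cost or give: the 4-nitrophenyl member's reaction forwards together with the tert-butyl member's backwards. The tert-butyl member's reaction energy shifts by -8.3 kcal/mol between B3LYP/def2-SVP and B3LYP-D3(BJ)/def2-SVP; the 4-nitrophenyl member's shifts by -7.4 kcal/mol; that takes the difference from -2.5 kcal/mol to -1.6 kcal/mol: a change of 0.9 kcal/mol. For this class the count runs over 330 pairs, which draw on 305 reactions: 0.7 kcal/mol is the median size of a difference's change, 7.0 kcal/mol that of a reaction energy's shift; in eight pairs out of ten the change is 1.4 kcal/mol or less; for the 218 pairs that can be ranked at B3LYP/def2-SVP, the ranking at B3LYP-D3(BJ)/def2-SVP is the same in 161, reversed in 1 and too close to call in 56; the pairs counted for the class include this pair. Looking ahead to the next pair of this class, the difference at B3LYP/def2-SVP serves as the estimate at B3LYP-D3(BJ)/def2-SVP, to within 1.4 kcal/mol eight times out of ten; the ranking is kept in 161 of 218 ranked pairs; for a single reaction energy the median shift is 7.0 kcal/mol: at least twice a difference's 0.7 kcal/mol; the counts compare one setting with the other and give no verdict on either level. Held against that rule, this pair's difference changes by 0.9 kcal/mol, within the rule's 1.4 kcal/mol; the 4-nitrophenyl member stays the lower member, at B3LYP/def2-SVP and at B3LYP-D3(BJ)/def2-SVP.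

How often such an estimate holds was counted on some computed cases of the class; for further cases it may hold less often.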